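`C1CCC([NH2+:7][BH3-:3])C1.C[N:6]=[CH2:2]`

A cyclopentyl group on N7, boron B3 next to it, a methyl group on N6 and a methylene end at C2: these are the groups at the reacting atoms in `C1CCC([NH2+:7][BH3-:3])C1.C[N:6]=[CH2:2]>>C1CCC([NH:7][BH2:3])C1.C[NH:6][CH3:2]`. The step drawn here, read from left to right, is a transfer of two hydrogens from an amine borane to an imine.

On the left, `[BH3-:3][NH2+:7]C1CCCC1` is the amine borane. Its N7 carries H7, a second hydrogen and a ring carbon, and it is bonded to B3, which carries H3 and two further hydrogens. As drawn, N7 bears a formal plus charge and B3 a formal minus charge. The ring consists of five carbons. The imine `[CH2:2]=[N:6]C` has a double bond between C2 and N6, and C2 carries two hydrogens.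

On the right stand two neutral molecules. In `[BH2:3][NH:7]C1CCCC1`, N7 has one hydrogen and B3 has two, and neither atom bears a formal charge. The other product, `C[NH:6][CH3:2]`, is dimethylamine: N6 carries the former H7 and two methyl groups, and one of these is built on C2, with the former H3 as its third hydrogen.

H7 passes from N7 to N6: H7-N7 is gone and H7-N6 is new. H3 passes from B3 to C2: B3-H3 is gone and H3-C2 is new. C2-N6 drops to a single bond.

Each reaction energy is taken between the separate, relaxed molecules of the two sides; all energies are electronic energies in the gas phase; both levels are run on one set of geometries, from B3LYP-D3(BJ)/def2-SVP. For this step the calculation gives a reaction energy of -29.8 kcal/mol at M06-2X/def2-TZVP and of -28.8 kcal/mol at ωB97M-V/def2-TZVP: the reaction energy shifts by +1.0 kcal/mol. Among the 127 steps counted for this class, the same change of level shifts the reaction energy by +1.2 kcal/mol in the median, by +0.8 kcal/mol to +1.6 kcal/mol in eight of ten; this step is among those counted and lies inside that span. With a further step of this class in hand, the estimate of the reaction energy at ωB97M-V/def2-TZVP is the value at M06-2X/def2-TZVP plus 1.2 kcal/mol, allowing 0.4 kcal/mol, as far as that span reaches from the median; what the margin covers is the shift's spread among the counted steps, not the error of either level. Applied to this step, the rule turns -29.8 kcal/mol into -28.6 kcal/mol (plus 1.2 kcal/mol), where ωB97M-V/def2-TZVP gives -28.8 kcal/mol; 0.2 kcal/mol apart, inside the margin.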